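`FC(F)[C:2]#[N+:5][S-:8].c1csc([CH:6]=[O:4])c1`

Notes for myself on what "the barrier" means for a single saddle point.

Start with the reacting atoms. On one side, a difluoromethyl group sits on C2, and the chain runs from C2 through N5, which carries the formal plus charge, to S8, which carries the formal minus charge. On the other side, a thiophene ring sits on C6, the aldehyde carbon, which also holds one hydrogen and is double-bonded to O4. The whole step as drawn: `FC(F)[C:2]#[N+:5][S-:8].c1csc([CH:6]=[O:4])c1>>FC(F)[C:2]1=[N:5][S:8][O:4][C@H:6]1c1cccs1`.

Two bonds form, C2-C6 and S8-O4. C6-O4 drops to a single bond. C2-N5 is drawn triple on the left and double on the right. The product is drawn with a five-membered ring containing two carbons, a nitrogen, a sulfur and an oxygen.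

The step drawn here, read from left to right, is a 1,3-dipolar cycloaddition of a nitrile sulfide to a carbonyl group. This way round is computed here as a rival to the other one; whether partners of these two kinds take it in an experiment is not said here.

How high is the climb to the saddle point? How many different numbers can honestly be quoted for it? What becomes of the number when the kind of energy, the level or the medium changes?

Convention for these notes: energies are given in electronic energy at ωB97M-V/def2-TZVP//B3LYP-D3(BJ)/def2-SVP in the gas phase, unless something else is named, and a barrier is counted from the separated molecules. The bare starting figure for this saddle point is a 16.7 kcal/mol barrier in electronic energy above the separated molecules at ωB97M-V/def2-TZVP//B3LYP-D3(BJ)/def2-SVP in the gas phase.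

Now go through the kinds of energy. Zero-point energy comes next, and the step shows a 17.6 kcal/mol barrier in electronic energy with zero-point energy above the separated molecules at ωB97M-V/def2-TZVP//B3LYP-D3(BJ)/def2-SVP in the gas phase.

The enthalpy of activation is the difference in enthalpy between the saddle point and the starting molecules: the heat that has to go in at constant pressure to reach the saddle point. For this step the calculation has a 17.1 kcal/mol barrier in enthalpy above the separated molecules at ωB97M-V/def2-TZVP//B3LYP-D3(BJ)/def2-SVP in the gas phase.

Moving to free energy, the harmonic treatment gives a 30.8 kcal/mol barrier in free energy (harmonic, 1 atm) above the separated molecules at ωB97M-V/def2-TZVP//B3LYP-D3(BJ)/def2-SVP in the gas phase. Changing the treatment of the low modes brings a 31.6 kcal/mol barrier in free energy (low modes after Grimme, 1 atm) above the separated molecules at ωB97M-V/def2-TZVP//B3LYP-D3(BJ)/def2-SVP in the gas phase.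

The standard state is the remaining switch. The harmonic figure becomes a 28.9 kcal/mol barrier in free energy (harmonic, 1 M) above the separated molecules at ωB97M-V/def2-TZVP//B3LYP-D3(BJ)/def2-SVP in the gas phase. With the low modes treated as well, the entry is a 29.7 kcal/mol barrier in free energy (low modes after Grimme, 1 M) above the separated molecules at ωB97M-V/def2-TZVP//B3LYP-D3(BJ)/def2-SVP in the gas phase.

Next, hold the geometries and change only the level. Side by side, with the saddle point and the minima on both sides kept as optimised at B3LYP-D3(BJ)/def2-SVP, the barrier in electronic energy above the separated molecules in the gas phase comes to 13.5 kcal/mol at B3LYP-D3(BJ)/def2-SVP, 16.3 kcal/mol at B3LYP-D3(BJ)/def2-TZVP, 18.1 kcal/mol at M06-2X/6-311+G(d,p), 19.3 kcal/mol at ωB97X-D/def2-TZVP and 16.7 kcal/mol at ωB97M-V/def2-TZVP.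

Now each one against the geometry's own level. Staying with the same functional, in electronic energy in the gas phase, the change from B3LYP-D3(BJ)/def2-SVP to B3LYP-D3(BJ)/def2-TZVP//B3LYP-D3(BJ)/def2-SVP raises the barrier, counted from the separated molecules, by 2.8 kcal/mol. Switching functional and basis set, in electronic energy in the gas phase, the change from B3LYP-D3(BJ)/def2-SVP to M06-2X/6-311+G(d,p)//B3LYP-D3(BJ)/def2-SVP raises the barrier, counted from the separated molecules, by 4.6 kcal/mol. Likewise, in electronic energy in the gas phase, the change from B3LYP-D3(BJ)/def2-SVP to ωB97X-D/def2-TZVP//B3LYP-D3(BJ)/def2-SVP raises the barrier, counted from the separated molecules, by 5.8 kcal/mol.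

Solvent comes last, as a continuum. Taking one medium under its two models, going from the gas phase to a conductor-like polarizable continuum model of toluene at B3LYP-D3(BJ)/def2-SVP, in electronic energy, raises the barrier, counted from the separated molecules, by 1.4 kcal/mol, and going from the gas phase to the SMD (solvation model based on density) continuum model of toluene at B3LYP-D3(BJ)/def2-SVP, in electronic energy, raises the barrier, counted from the separated molecules, by 2.8 kcal/mol. For the second medium, going from the gas phase to a conductor-like polarizable continuum model of acetonitrile at B3LYP-D3(BJ)/def2-SVP, in electronic energy, raises the barrier, counted from the separated molecules, by 2.8 kcal/mol, and going from the gas phase to the SMD (solvation model based on density) continuum model of acetonitrile at B3LYP-D3(BJ)/def2-SVP, in electronic energy, raises the barrier, counted from the separated molecules, by 3.7 kcal/mol.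

That leaves where the step leads. The step has a -6.3 kcal/mol reaction energy in electronic energy between the minima at the two ends of the path at B3LYP-D3(BJ)/def2-SVP in the gas phase. It also has a -21.5 kcal/mol reaction energy in electronic energy between the minima at the two ends of the path at ωB97M-V/def2-TZVP//B3LYP-D3(BJ)/def2-SVP in the gas phase.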